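Notes on this one, starting at the reactant end of the path, with every ring bond still in place: `CC(C)C[C:8]1=[C:5](C)[CH2:9][S@@:2](=O)[O:6][CH2:7]1>>CC(C)C[C:8]([C:5](C)=[CH2:9])=[CH2:7].O=[S:2]=[O:6]`.

Read the ring by its labels. C5-C8 is the ring's only carbon-carbon double bond, with the isobutyl group on C8 and a methyl group on C5. C5 carries the methylene carbon C9, which is bonded to S2. C8 carries the methylene carbon C7, which is bonded to O6. O6 is bonded to S2, and S2 also bears a doubly bonded oxygen with no label. That makes a ring of six atoms: C8, C5, C9, S2, O6 and C7.

On the right of the arrow the ring is gone, and the two fragments are the diene `[CH2:9]=[C:5](C)[C:8](=[CH2:7])CC(C)C` and sulfur dioxide `O=[S:2]=[O:6]`. Two bonds break, C9-S2 and C7-O6. In the drawing, C9-C5 rises to a double bond, C8-C7 rises to a double bond, and C5-C8 drops to a single bond. O6-S2 rises to a double bond as well. The unlabelled oxygen stays on S2 and ends up as the second oxygen of the sulfur dioxide. The methyl group on C5 and the isobutyl group on C8 carry through to the diene unchanged.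

As drawn, from left to right, this step is a retro-hetero-Diels-Alder loss of sulfur dioxide from a sultine to a diene.

Three things stay open from here: how the two breaking bonds relate to each other along the way, how high the climb is, and where the transition state lies.

For tracking the bonds: charges are IAO charges and bond orders are Wiberg bond orders in the IAO basis. Do C7-O6 and C9-S2 change at once, or one after the other? Along the path C7-O6 and C9-S2 change together. C7-O6 reaches half of its change at 39% of the stretch of the path in which the bonds change, and C9-S2 reaches half of its change at 42% of that stretch. Along the path the bonds change in one stage.

Convention for the energies from here on: energies are given in electronic energy at B3LYP-D3(BJ)/def2-SVP in the gas phase and a barrier is counted from the minimum at the reactant end of the path, unless something else is named. This step's numbers are for its exo transition state, which lies above the endo one. How high is the barrier for losing the sulfur dioxide? The calculation gives a 19.8 kcal/mol barrier at B3LYP-D3(BJ)/def2-SVP in the gas phase, in electronic energy, above the minimum at the reactant end of the path. Beside it stands a 25.4 kcal/mol barrier at ωB97M-V/def2-TZVP//B3LYP-D3(BJ)/def2-SVP in the gas phase, in electronic energy, above the minimum at the reactant end of the path.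

Where does the transition state lie? The two breaking bonds have made 56% of their change in bond order at the transition state, on average: by that measure (under 40% early, over 60% late) it is central; where it lies on the way, in per cent of the stretch, is another measure. 44% of the stretch of the path in which the bonds change lies before the transition state.

Now the carbons C9 and C7: at 44% of the stretch of the path in which the bonds change, the electronic energy at B3LYP-D3(BJ)/def2-SVP in the gas phase is 19.8 kcal/mol above the minimum at the reactant end of the path, with C9-S2 at 2.27 Å (bond order 0.43), C7-O6 at 1.99 Å (0.38).

Then C9 and C7 once more: at 99% of that stretch the energy is 11.4 kcal/mol, with C9-S2 at 2.68 Å (bond order 0.13), C7-O6 at 2.62 Å (0.05).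

The point at 99% of that stretch is not the path's end: its energy stands 5.3 kcal/mol above the minimum at the product end of the path. The step comes with a 6.1 kcal/mol reaction energy at B3LYP-D3(BJ)/def2-SVP in the gas phase, in electronic energy, between the minima at the two ends of the path.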